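The bonds at stake in `N#CC[C:4]1=[CH:3][C@H:6](c2ccccc2)[O:1][C:5](=O)[CH2:7]1>>N#CC[C:4](/[CH:3]=[CH:6]\c1ccccc1)=[CH2:7].O=[C:5]=[O:1]` are C7-C5 and C6-O1: both break, and the drawn structures show no bond forming between atoms that are apart in the reactant. Reading the reactant round its ring gives C4, C3, C6, O1, C5, C7, a six-membered ring of five carbon atoms and one oxygen atom. C5 is the carbonyl carbon of an ester group that lies within the ring, with O1 as its ring oxygen. C6 carries the phenyl group and one hydrogen, and O1 joins it to C5. C4 carries the cyanomethyl group and a double bond to C3, and C7 is the methylene that links C4 to C5.

Now cut the two bonds. C5, O1 and the carbonyl oxygen leave the ring as one unit, carbon dioxide `O=[C:5]=[O:1]`, and the four carbon atoms C7, C4, C3 and C6 remain as an open chain. C7 and C6 are the ends of that chain, and each now lacks the partner it had in the ring. C7-C4 rises to a double bond, and C3-C6 rises to a double bond. C4 and C3 cannot keep their own double bond as well: C4-C3 drops to a single bond. The chain is the diene `[CH2:7]=[C:4](/[CH:3]=[CH:6]\c1ccccc1)CC#N`. In the other fragment O1-C5 rises to a double bond, so C5 ends with a double bond to each of its oxygen atoms. Counted round the ring, each of the six ring bonds of the reactant thus changes: two are lost, three gain double-bond character, one drops to a single bond. The cyanomethyl group stays on C4 and the phenyl group stays on C6, and as drawn C3-C6 has C4 and the phenyl group on the same side. C6, a stereocentre in the reactant, is none in the diene.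

How high does the saddle point stand between `N#CCC1=C[C@H](c2ccccc2)OC(=O)C1` and these two products?

No structure was relaxed in a solvent: each number there rests on single points at the gas-phase geometries and is set against the gas phase; energies are electronic, at B3LYP-D3(BJ)/def2-SVP, the barrier counted from the minimum at the reactant end of the path; 0.5 kcal/mol or less counts as about the same. The calculation gives a barrier of 37.6 kcal/mol in the gas phase for this step. For acetonitrile, the conductor-like model lowers the barrier by 2.5 kcal/mol; SMD lowers it by 1.6 kcal/mol. For toluene, the conductor-like model lowers the barrier by 1.3 kcal/mol; SMD lowers it by 0.6 kcal/mol. Acetonitrile leaves the barrier 1.2 kcal/mol below where toluene leaves it, both in the conductor-like model. Charges are IAO charges. The labelled atoms are the ring atoms C4, C3, C6, O1, C5 and C7 of the reactant as drawn: C7-C5 and C6-O1 break, C7-C4, C3-C6 and O1-C5 rise to double bonds, and C4-C3 drops to a single bond. At the transition state the labelled atoms bear 0.21 e more charge, signs aside, than at the reactant end of the path. In every 100 steps computed alike whose labelled atoms bear over 0.10 e more charge, signs aside, at the transition state, acetonitrile in the conductor-like model lowers the barrier in 62, raises it in 17 and leaves it about the same in 21: this step belongs to the 62 with the lower barrier; in SMD acetonitrile lowers this step's barrier. This step's gas-phase barrier is better taken from ωB97M-V/def2-TZVP, which on the same geometries gives 45.4 kcal/mol.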